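`F[B-:3](F)([CH2:5][CH:6]=[CH2:4])[N+:1](Cc1ccccc1Cl)=[CH2:2]`

The ring in which the bonds change runs through six atoms, B3, C5, C6, C4, C2 and N1, and the step is drawn as `F[B-:3](F)([CH2:5][CH:6]=[CH2:4])[N+:1](Cc1ccccc1Cl)=[CH2:2]>>F[B:3](F)[N:1](Cc1ccccc1Cl)[CH2:2][CH2:4][CH:6]=[CH2:5]`. As drawn, from left to right, this step is a transfer of the allyl group from boron to the imine carbon within the adduct of an allylborane with an imine, over a ring of six, giving an aminoborane. In the reactant, B3 carries two fluorines, the allyl group through C5, and N1, and it bears a formal negative charge. N1 bears a formal positive charge, holds a chlorobenzyl group and is double-bonded to the methylene carbon C2. The far alkene end of the allyl group, C4, is the carbon that has to reach C2. C4-C2 forms and C5-B3 breaks; C4-C6 drops to a single bond, C6-C5 rises to a double bond, and N1-C2 drops to a single bond. How far have the two bonds come at the saddle point, do they move in one go, and where does that point lie between reactant and product?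

The six atoms of the ring lie roughly as in the boat form of cyclohexane at the saddle point. The optimised structure has C4-C2 at 2.12 Å and C5-B3 at 1.88 Å at the transition state. The breaking bond starts from a C5-B3 distance of 1.63 Å at the reactant end of the path, and the forming bond ends at a C4-C2 distance of 1.54 Å at the product end of the path. Charges are IAO charges and bond orders are Wiberg bond orders in the IAO basis, at B3LYP-D3(BJ)/def2-SVP. The saddle point carries a bond order of 0.43 for C4-C2 at the transition state and a bond order of 0.55 for C5-B3. Within the allyl fragment the structure shows a bond order of 1.34 for C6-C5 and a bond order of 1.47 for C4-C6. The link between boron and nitrogen, drawn single on both sides, stands at a bond order of 0.88 for B3-N1. In terms of progress, C4-C2 has covered 43% of the way to its product bond order, and C5-B3 has covered 36% of the way to its product bond order. Along the path C4-C2 and C5-B3 change together, and along the path the bonds change in one stage. The pair has a synchronicity of 0.91 at the transition state. As for its place on the path, the saddle point is early.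

How high is this saddle point, and where does the step end? Unless something else is named, barriers are counted from the reactant at its lowest located minimum and given in electronic energy, in the gas phase, at ωB97X-D/def2-TZVP//B3LYP-D3(BJ)/def2-SVP. The calculation gives a barrier of 15.2 kcal/mol above the reactant at its lowest located minimum, in electronic energy at ωB97X-D/def2-TZVP//B3LYP-D3(BJ)/def2-SVP in the gas phase. The step closes with a reaction energy that comes to -25.3 kcal/mol between the reactant and the product, each at its lowest located minimum, in electronic energy at ωB97X-D/def2-TZVP//B3LYP-D3(BJ)/def2-SVP in the gas phase.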